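Student: When `CC=O` and `C=C(C)C=O` combine to `C=C(C)[C@@H](C)OC=O`, what happens to the bonds on the way, and how high is the hill?

Tutor: Let us read the drawings. With labels the reaction is `C[CH:2]=[O:5].C=[C:7](C)[CH:9]=O>>C=[C:7](C)[C@@H:2](C)[O:5][CH:9]=O`. In the acetaldehyde partner, C2 carries a methyl group and a hydrogen, and it is doubly bonded to O5. In the other partner, C7 is an alkene carbon: it holds a methylene end by a double bond, a methyl group, and the aldehyde carbon C9. C9 itself bears a hydrogen and its own carbonyl oxygen, which takes no part in the list of changing bonds.

Now look at the product. C2 sits between C7 and O5, and O5 is tied to C9, which has become the carbon of a formate ester group. So C7-C2 forms and C9-O5 forms. The bond C7-C9 breaks. The bond C2-O5 drops to a single bond. The four reacting atoms C2, O5, C9 and C7 make up a ring of four atoms at the transition state.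

That leaves three questions. How do the atoms stand at the beginning of the stretch in which the bonds change, and at its end? Does the old carbon-carbon bond go while the new one comes, or do they take turns? And how high is the barrier?

Two conventions are needed for what comes next. On the energies, the level is B3LYP-D3(BJ)/def2-SVP in the gas phase and the energies are given in electronic energy, unless something else is named; a barrier is counted from the complex of the two partners. On the bonds, the bond orders are of Wiberg's kind, in the IAO basis and the charges are IAO charges.

Start on the reactant side and look at the three distances around C7 and C9, with the energy beside them. In the calculation, at 27% of the stretch of the path in which the bonds change the electronic energy at B3LYP-D3(BJ)/def2-SVP in the gas phase is 47.6 kcal/mol above the complex of the two partners, with C7-C2 at 2.19 Å (bond order 0.14), C9-O5 at 1.89 Å (0.23), C7-C9 at 1.65 Å (0.84).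

Keep your eye on the same three contacts and go to the product end, where the ester linkage and the new carbon-carbon link are the things to inspect. There, at 99% of that stretch the energy is 1.9 kcal/mol, with C7-C2 at 1.55 Å (bond order 0.97), C9-O5 at 1.36 Å (1.01), C7-C9 at 2.45 Å (0.03).

Now the question of sequence for the two bonds that share C7. As the computed path has it, along the path C7-C9 and C7-C2 change together.

Where does the top of the hill lie on this stretch? By the same count, the transition state comes at 46% of the stretch of the path in which the bonds change.

What remains is the height. The path's own summit corresponds to a barrier of 64.4 kcal/mol in electronic energy above the complex of the two partners at B3LYP-D3(BJ)/def2-SVP in the gas phase. A second treatment of the energy on the same geometries yields a barrier of 65.5 kcal/mol in electronic energy above the complex of the two partners at ωB97M-V/def2-TZVP//B3LYP-D3(BJ)/def2-SVP in the gas phase.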